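The one substituent on or next to a reacting atom in `[CH:9]#[N+:4][CH2-:2].C[N:3]=[CH2:6]>>C[N:3]1[CH2:2][N:4]=[CH:9][CH2:6]1` is the methyl group on N3; C2, C6 and C9 carry hydrogen alone. As drawn, from left to right, this step is a 1,3-dipolar cycloaddition of a nitrile ylide to an imine. In the nitrile ylide `[CH:9]#[N+:4][CH2-:2]`, C9 is a terminal carbon with one hydrogen, triply bonded to N4, and N4 carries the formal plus charge. N4 is also bonded to C2, a methylene end with the formal minus charge. In the imine `C[N:3]=[CH2:6]`, C6 is a methylene end doubly bonded to N3. Two bonds form: C9-C6 and C2-N3. C6-N3 drops to a single bond, and the triple bond between C9 and N4 becomes a double bond. The product `C[N:3]1[CH2:2][N:4]=[CH:9][CH2:6]1` is a five-membered ring with no formal charge. In it, N3 bears its methyl group, C2 and C6, and C9 bears one hydrogen, C6 and the double bond to N4. The two barriers are taken from the separated molecules; one level serves throughout, B3LYP-D3(BJ)/def2-SVP, for geometries and harmonic frequencies too; free energies are for ideal gases at 1 atm each, 298.15 K; in this class two molecules meet at the saddle point. Three terms lead from the electronic barrier to the free energy of activation: zero-point energy, thermal enthalpy, and minus the temperature times the entropy, each as a change. This step's barrier goes from 4.0 kcal/mol in electronic energy to 17.2 kcal/mol in free energy: by +13.2 kcal/mol. At the saddle point the two partners travel and tumble as one body; the free motion that is lost shows in the entropy term, +12.1 kcal/mol by itself. Over 30 counted steps of the class: a median correction of +13.4 kcal/mol, +12.9 kcal/mol to +14.8 kcal/mol for four in five; this step's correction lies inside that range. An estimate for a further step of the class: its electronic barrier and 13.4 kcal/mol on top, give or take 1.4 kcal/mol; at least four counted steps in five bear that out. For this step the sum is 17.4 kcal/mol, the computed barrier 17.2 kcal/mol: a gap of 0.2 kcal/mol, inside the margin.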